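Question: for the addition of `C[Si](C)(C)N=[N+]=[N-]` to `C/C=C/C=O`, follow the reaction along its path and say where the transition state lies, how the bonds change, and how high the barrier is.

Answer. At the reactant end there are two separate molecules. The azide, with labels `C[Si](C)(C)[N:6]=[N+:7]=[N-:5]`, carries its trimethylsilyl group on N6; N7 is the middle nitrogen with the formal positive charge, and N5 is the terminal nitrogen with the formal negative charge. The enal, with labels `C/[CH:8]=[CH:9]/C=O`, has a methyl group on C8 and the aldehyde group on C9, the two carbons being joined by a double bond. The product is `C[Si](C)(C)[N:6]1[N:7]=[N:5][C@@H:8](C)[C@@H:9]1C=O`, a ring of five atoms as drawn.

Comparing the drawings gives the list of changes. N6-C9 forms, which links the silylated nitrogen to the carbon that bears the aldehyde group. N5-C8 forms, which links the terminal nitrogen to the carbon that bears the methyl group. C9-C8 drops to a single bond, and N6-N7 drops to a single bond as well. At the transition state the reacting atoms form a ring of five atoms, and the aldehyde's carbonyl group is s-trans to the reacting C9-C8 double bond.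

Three things are open. Where on the path does the transition state stand? Do the bond changes come in one go or in separate phases? How high is the barrier?

Two conventions are needed for what comes next. For the energies, unless something else is named, an energy here is an electronic energy at B3LYP-D3(BJ)/def2-SVP in the gas phase, and a barrier is counted from the complex of the two partners. For the bonds, the bond orders are of Wiberg's kind, in the IAO basis and the charges are IAO charges.

Now the path itself. The thing to look at near the start of the stretch is the pair of nitrogen-carbon distances, and what the energy is there: at 25% of the stretch of the path in which the bonds change the electronic energy at B3LYP-D3(BJ)/def2-SVP in the gas phase is 18.1 kcal/mol above the complex of the two partners, with N6-C9 at 2.32 Å (bond order 0.13), N5-C8 at 2.27 Å (0.18).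

Next comes the question of the top of the profile. In the calculation, the transition state comes at 50% of the stretch of the path in which the bonds change, and judged by how far the bond changes have come, the transition state is central. The same two distances and the energy are worth reading at this place too: at 50% of the stretch of the path in which the bonds change the electronic energy at B3LYP-D3(BJ)/def2-SVP in the gas phase is 23.6 kcal/mol above the complex of the two partners, with N6-C9 at 2.10 Å (bond order 0.36), N5-C8 at 1.99 Å (0.46).

How does each of the new bonds progress? For the bond to the aldehyde-bearing carbon, N6-C9 reaches half of its change at 61% of the stretch of the path in which the bonds change. For the bond to the methyl-bearing carbon, N5-C8 reaches half of its change at 52% of that stretch. As to the form of the whole process, along the path the bonds change in one stage.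

The height of the top is then the answer to the third question. The path's own profile has a 23.6 kcal/mol barrier in electronic energy above the complex of the two partners at B3LYP-D3(BJ)/def2-SVP in the gas phase. A single-point energy on the same geometries yields a 26.9 kcal/mol barrier in electronic energy above the complex of the two partners at ωB97M-V/def2-TZVP//B3LYP-D3(BJ)/def2-SVP in the gas phase.

What remains is the product end, where the ring atoms are to be checked once again for their distances and bond orders, along with the position of the energy relative to the starting complex: at 100% of the stretch of the path in which the bonds change the electronic energy at B3LYP-D3(BJ)/def2-SVP in the gas phase is 1.0 kcal/mol below the complex of the two partners, with N6-C9 at 1.59 Å (bond order 0.89), N5-C8 at 1.53 Å (0.94).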